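In `COc1cccc(/[CH:9]=[N+:8](/C)[O-:5])c1.FC(F)[C:4]#[CH:7]>>COc1cccc([C@H:9]2[N:8](C)[O:5][C:4](C(F)F)=[CH:7]2)c1`, the bonds to be made are C9-C7 and O5-C4. As drawn, from left to right, this step is a 1,3-dipolar cycloaddition of a nitrone to an alkyne. No bond is drawn as breaking outright: C9-N8 drops to a single bond, and C7-C4 is drawn triple on the left and double on the right. C9 carries the methoxyphenyl ring, N8 the methyl group and C4 the difluoromethyl group, while C7 keeps its hydrogen. At the transition state the reacting atoms form a ring of five atoms.

One saddle point stands between these structures. How high is it? Which quantity does a quoted barrier stand for, and how far does the figure move when that quantity changes? How far does it move with the level of theory, and with the medium?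

To fix the terms, unless something else is named, barriers are counted from the separated molecules and given in electronic energy, in the gas phase, at ωB97M-V/def2-TZVP//B3LYP-D3(BJ)/def2-SVP. On those terms the step has a 10.9 kcal/mol barrier in electronic energy above the separated molecules at ωB97M-V/def2-TZVP//B3LYP-D3(BJ)/def2-SVP in the gas phase. Zero-point energy is the first correction, and the calculation then has an 11.8 kcal/mol barrier in electronic energy with zero-point energy above the separated molecules at ωB97M-V/def2-TZVP//B3LYP-D3(BJ)/def2-SVP in the gas phase. The next kind of energy gives an 11.4 kcal/mol barrier in enthalpy above the separated molecules at ωB97M-V/def2-TZVP//B3LYP-D3(BJ)/def2-SVP in the gas phase. Free energy assigns the same saddle point a 25.0 kcal/mol barrier in free energy (harmonic, 1 atm) above the separated molecules at ωB97M-V/def2-TZVP//B3LYP-D3(BJ)/def2-SVP in the gas phase.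

The treatment of low modes after Grimme gives each vibration an entropy between that of a harmonic oscillator and that of a free rotor, the softer the vibration, the closer to the rotor, and it keeps zero-point energy and enthalpy harmonic. With that treatment the calculation yields a 25.9 kcal/mol barrier in free energy (low modes after Grimme, 1 atm) above the separated molecules at ωB97M-V/def2-TZVP//B3LYP-D3(BJ)/def2-SVP in the gas phase. The standard state is the remaining choice in this series. For harmonic vibrations it yields a 23.1 kcal/mol barrier in free energy (harmonic, 1 M) above the separated molecules at ωB97M-V/def2-TZVP//B3LYP-D3(BJ)/def2-SVP in the gas phase. For the low modes after Grimme, the counterpart is a 24.0 kcal/mol barrier in free energy (low modes after Grimme, 1 M) above the separated molecules at ωB97M-V/def2-TZVP//B3LYP-D3(BJ)/def2-SVP in the gas phase.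

The level of theory comes next, on unchanged geometries. Side by side, keeping the structures of the saddle point and of the minima on both sides as B3LYP-D3(BJ)/def2-SVP gave them, the barrier in electronic energy above the separated molecules in the gas phase is 6.2 kcal/mol at B3LYP-D3(BJ)/def2-SVP, 5.5 kcal/mol at B3LYP-D3(BJ)/6-31G(d), 7.3 kcal/mol at M06-2X/6-31G(d), 4.8 kcal/mol at PBE0-D3(BJ)/def2-SVP and 10.9 kcal/mol at ωB97M-V/def2-TZVP. Taken one at a time, in electronic energy in the gas phase, the change from B3LYP-D3(BJ)/def2-SVP to B3LYP-D3(BJ)/6-31G(d)//B3LYP-D3(BJ)/def2-SVP moves the barrier, counted from the separated molecules, by 0.7 kcal/mol: the two values count as about the same. The second comparison runs as follows in the same terms: in electronic energy in the gas phase, the change from B3LYP-D3(BJ)/def2-SVP to M06-2X/6-31G(d)//B3LYP-D3(BJ)/def2-SVP raises the barrier, counted from the separated molecules, by 1.1 kcal/mol. The third is that in electronic energy in the gas phase, the change from B3LYP-D3(BJ)/def2-SVP to PBE0-D3(BJ)/def2-SVP//B3LYP-D3(BJ)/def2-SVP lowers the barrier, counted from the separated molecules, by 1.4 kcal/mol.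

The surrounding medium is the last variation. For the first continuum treatment, at B3LYP-D3(BJ)/def2-SVP, in electronic energy, a conductor-like polarizable continuum model of toluene in place of the gas phase raises the barrier, counted from the separated molecules, by 2.0 kcal/mol. With the other treatment of that solvent, at B3LYP-D3(BJ)/def2-SVP, in electronic energy, the SMD (solvation model based on density) continuum model of toluene in place of the gas phase raises the barrier, counted from the separated molecules, by 2.1 kcal/mol. Another solvent comes next: at B3LYP-D3(BJ)/def2-SVP, in electronic energy, a conductor-like polarizable continuum model of acetonitrile in place of the gas phase raises the barrier, counted from the separated molecules, by 3.6 kcal/mol. In its second continuum treatment, at B3LYP-D3(BJ)/def2-SVP, in electronic energy, the SMD (solvation model based on density) continuum model of acetonitrile in place of the gas phase raises the barrier, counted from the separated molecules, by 3.1 kcal/mol.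

The step has a reaction energy that comes to -36.0 kcal/mol in electronic energy between the minima at the two ends of the path at B3LYP-D3(BJ)/def2-SVP in the gas phase. It ends with a reaction energy that comes to -42.1 kcal/mol in electronic energy between the minima at the two ends of the path at ωB97M-V/def2-TZVP//B3LYP-D3(BJ)/def2-SVP in the gas phase.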